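The bonds to be made and broken carry their atom labels in `CCOC(=O)[C:1]1=[C:5](C(=O)OC)[CH2:2][O:8][C:4](=O)[CH2:3]1>>CCOC(=O)[C:1]([C:5](C(=O)OC)=[CH2:2])=[CH2:3].O=[C:4]=[O:8]`. As drawn, from left to right, this step is a retro-hetero-Diels-Alder loss of carbon dioxide from a 3,6-dihydro-2-pyranone to a diene. C3-C4 and C2-O8 are the two bonds that break: C3-C4 joins a methylene carbon to the carbonyl carbon of the ring ester, and C2-O8 joins a methylene carbon to the ring oxygen. C3-C1 rises to a double bond, C5-C2 rises to a double bond, and O8-C4 rises to a double bond. C1-C5 drops to a single bond. The reactant is a six-membered ring running from C1 through C5, C2, O8, C4 and C3 back to C1, with the double bond between C1 and C5. C1 carries an ethyl ester group and C5 a methyl ester group, each bonded through its carbonyl carbon. C2 and C3 each bear two hydrogens. C4 also bears a carbonyl oxygen outside the ring. The diene `[CH2:2]=[C:5]([C:1](=[CH2:3])C(=O)OCC)C(=O)OC` is an open chain of four carbons, C3, C1, C5 and C2, with a methylene end at C3 and another at C2. The other product, carbon dioxide `O=[C:4]=[O:8]`, is made up of C4, O8 and that carbonyl oxygen. A barrier is counted from the reactant at its lowest located minimum; nothing was optimised in a solvent model: the gas-phase geometries are kept, and the energy in such a model is computed on them as they are; every barrier here is an electronic energy at B3LYP-D3(BJ)/def2-SVP. In the gas phase this step's barrier is 40.6 kcal/mol; in a conductor-like polarizable continuum model of acetonitrile it is 40.0 kcal/mol: the change of medium shifts the barrier by -0.6 kcal/mol. In the class as counted, 493 steps, a median shift of -2.4 kcal/mol is found, and a span of -4.2 kcal/mol to -0.8 kcal/mol for eight of ten; this step belongs to those counted and lies above that span. When a further step of the class is taken up, the barrier in the conductor-like model of acetonitrile is estimated as the one in the gas phase less 2.4 kcal/mol; the margin that goes with the estimate is 1.8 kcal/mol (so far does the span reach from its median); that margin is on the change of medium alone; with 1.8 kcal/mol of margin on 2.4 kcal/mol, eight cases of ten share the sign of the shift, while its size runs from -4.2 kcal/mol to -0.8 kcal/mol. Taking this step as the case, 40.6 kcal/mol less 2.4 kcal/mol is 38.2 kcal/mol; in the conductor-like model of acetonitrile the calculation finds 40.0 kcal/mol; the two lie 1.8 kcal/mol apart, inside the margin; had nothing been taken off, only 0.6 kcal/mol would lie between the two: this step is served better without the rule; a step past the span's end nearer the median may still be inside the margin, which goes by the longer side.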